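The bonds to be made in `Br[c:3]1o[cH:8][cH:1][cH:9]1.N#C[C:5]#[CH:4]>>N#C[C:5]1=[CH:4][C@:3]2(Br)O[C@H:8]1[CH:1]=[CH:9]2` are C3-C4 and C8-C5. As drawn, from left to right, this step is a Diels-Alder reaction with an alkyne as the dienophile. The left side holds two molecules. One is a bromofuran, `Br[c:3]1[cH:9][cH:1][cH:8]o1`, a five-membered ring of one oxygen and the four carbons C3, C9, C1 and C8, in which C3 and C8 are the two carbons bonded to the oxygen. C3 carries the bromine and C8 carries a hydrogen. The other is cyanoacetylene, `[CH:4]#[C:5]C#N`, whose alkyne carbons are C4, which carries a hydrogen, and C5, which carries the cyano group. The right side is one molecule, `N#C[C:5]1=[CH:4][C@@:3]2(Br)[CH:9]=[CH:1][C@@H:8]1O2`, a bicycle: a six-membered carbon ring of C3, C4, C5, C8, C1 and C9, bridged across C3 and C8 by the oxygen of the furan. No pair of atoms bonded on the left is parted on the right. C3-C9 and C1-C8 each drop to a single bond, and C9-C1 rises to a double bond. C4-C5, a triple bond in the alkyne, is a double bond in the product. In the product, C3 has four single bonds, to bromine, oxygen, C4 and C9, and C8 has four, to hydrogen, oxygen, C5 and C1. The geometries come from B3LYP-D3(BJ)/def2-SVP and stay the same at both levels; all energies are electronic energies in the gas phase; by reaction energy is meant the difference between the separate, relaxed molecules of the two sides. At M06-2X/def2-TZVP this step's reaction energy is -14.6 kcal/mol; at ωB97M-V/def2-TZVP it is -19.7 kcal/mol; the shift is -5.1 kcal/mol. Among the 121 steps counted for this class, the median shift is -4.1 kcal/mol and eight of ten fall between -5.1 kcal/mol and -3.3 kcal/mol; among those counted, this step lies at the lower end of that span. On a further step of the class, the class's rule gives its reaction energy at ωB97M-V/def2-TZVP as the one at M06-2X/def2-TZVP less 4.1 kcal/mol, with a margin of 1.0 kcal/mol, as far as that span reaches from the median; such a margin covers the move from one level to the other and says nothing of the error left at the second. On this step: -14.6 kcal/mol less 4.1 kcal/mol gives -18.7 kcal/mol; the value computed at ωB97M-V/def2-TZVP is -19.7 kcal/mol, a gap of 1.0 kcal/mol, inside the margin.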